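Look at what you can read off the two drawings, `c1cncc(-[n:5]2[n:4][cH:6][n:3][n:2]2)c1` and `c1ccc(-[n:5]2[n:4][cH:6][n:3][n:2]2)cc1`. Each is a five-membered ring of four nitrogens and one carbon, and an aryl group sits on N5. In the ring, N5 is joined to N4 and N2, and C6 stands between N4 and N3. What has to happen? C6-N3 breaks, N5-N2 breaks, and N2 and N3 leave as dinitrogen. What stays behind is an open chain, `C#[N+][N-]c1cccnc1` in one member and `C#[N+][N-]c1ccccc1` in the other.

Where is the one change? The 3-pyridyl group stands in place of the phenyl group on N5, an atom that loses a bond in this step. Its ring nitrogen sits meta to the point of attachment.

What would you expect from the structures alone? The forecaster reasoned that N5 would take on anionic character as the ring opens. It expected part of that charge to be present at the transition state. An aryl group that pulls electron density away should then stabilise that transition state. The forecaster judged the 3-pyridyl group to be inductively withdrawing compared with phenyl. It thought a meta ring nitrogen would act through that inductive effect alone. The forecaster expected the 3-pyridyl member to have the lower barrier, and it guessed a size for the gap as well.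

Unless something else is named, an energy here is an electronic energy at ωB97M-V/def2-TZVP on geometries from B3LYP-D3(BJ)/def2-SVP in the gas phase, and a barrier is counted from the reactant at its lowest located minimum. On the direction, the blind forecast that the 3-pyridyl member would have the lower barrier holds: the barrier in electronic energy above the reactant at its lowest located minimum at ωB97M-V/def2-TZVP//B3LYP-D3(BJ)/def2-SVP in the gas phase for the phenyl member, 48.4 kcal/mol, is higher than that for the 3-pyridyl member, 47.1 kcal/mol. The blind forecast of 1.2 kcal/mol for the gap by which the 3-pyridyl member would lie below the other, both barriers taken in electronic energy above the reactant at its lowest located minimum at ωB97M-V/def2-TZVP//B3LYP-D3(BJ)/def2-SVP in the gas phase, came out 0.1 kcal/mol too small, which counts as a hit.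

What do you get when you set the two members side by side? In the calculation, the barrier in electronic energy above the reactant at its lowest located minimum at ωB97M-V/def2-TZVP//B3LYP-D3(BJ)/def2-SVP in the gas phase of the phenyl member lies 1.3 kcal/mol above that of the 3-pyridyl member.

Now open up each transition state. By bond order is meant the Wiberg bond order in the IAO basis, by charge the IAO charge, at B3LYP-D3(BJ)/def2-SVP. Where does it sit on the path? The transition state is late in both members.

Next, ask about the breaking bonds. N5-N2 touches the atom that carries the group, and C6-N3 has neither of its atoms on N5. How far has each bond come, what charges sit on the atoms, and how evenly do the bonds change? The two members are about the same in the mean share of their change in bond order that the two breaking bonds have made, the charge on C6, the charge on N5, the charge on N2, the charge on N3 and the synchronicity, all at the transition state.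

Where does the step end? You are back at dinitrogen and the open chain, and the reaction energy in electronic energy between the separate, relaxed molecules of the two sides at ωB97M-V/def2-TZVP//B3LYP-D3(BJ)/def2-SVP in the gas phase for the phenyl member, 22.2 kcal/mol, is higher than that for the 3-pyridyl member, 21.1 kcal/mol.

One last pair of barriers comes from the method behind the geometries. The barrier in electronic energy above the reactant at its lowest located minimum at B3LYP-D3(BJ)/def2-SVP in the gas phase for the phenyl member, 40.6 kcal/mol, is higher than that for the 3-pyridyl member, 39.2 kcal/mol.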